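In `[H]/N=[CH:8]\[N+:1](=[CH2:4])[CH-:7]C>>[H]/N=[CH:8]\[CH:7](C)[N:1]=[CH2:4]`, C7-C8 has to be made and C8-N1 has to be broken: what kind of step is this, and what do two kinds of calculation make of its barrier?

The steps classed with this one are steps that start from one molecule, taken from a public data set and computed anew; they share one pattern of bonds with it: a carbon-carbon bond forms and a carbon-nitrogen bond breaks. In the steps of one class the same bonds change and the same ones share an atom; the members have at most 10 non-hydrogen atoms.

Start with the reactant, a single open-chain molecule that is neutral overall. N1 carries the formal positive charge and has three neighbours: C4, C7 and C8. C4 is a methylene end, joined to N1 by a double bond. C7 carries the formal negative charge, one hydrogen and a methyl group. C8 is the carbon of an imine: it bears one hydrogen and a double bond to a nitrogen that has a hydrogen of its own. C7 and C8 both stand on N1. In this step C7-C8 forms and C8-N1 breaks, and C8 passes with its imine group from N1 to C7. At the saddle point C7, C8 and N1 form a three-membered ring, with C4 outside it. The product has C7-C8 as its new bond and no formal charges: C7 bears C8, N1, the methyl group and its hydrogen, and N1 has C7 and C4 as its two neighbours.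

Counted from the minimum at the reactant end of the path: electronic energies, gas phase, geometries from B3LYP-D3(BJ)/def2-SVP throughout. +0.4 kcal/mol: by so much this step's barrier moves from M06-2X/def2-TZVP, 25.5 kcal/mol, to ωB97M-V/def2-TZVP, 25.9 kcal/mol. That move has a median of -0.4 kcal/mol in its class (155 steps computed alike) and runs from -1.3 kcal/mol to +1.2 kcal/mol in eight of ten: this step lies inside that span. The class's median move is small, -0.4 kcal/mol, so it is the allowance that counts; take the barrier at M06-2X/def2-TZVP of a next step computed alike and add the median of its class; the barrier at ωB97M-V/def2-TZVP should lie within 1.6 kcal/mol of that: eight of ten or more of the counted steps lay inside. Taken as it is, this step's barrier at M06-2X/def2-TZVP misses the one at ωB97M-V/def2-TZVP by 0.4 kcal/mol; the class's median added gives a sum of 25.1 kcal/mol, 0.8 kcal/mol away: within the allowance; for this one step adding the median widens the miss. The 155 steps counted include this step.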